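`O=CC[N:3]1CCCC1.C[CH:7](C)[Br:9]`

Notes to self on this step. As drawn, N3 is the nitrogen of a five-membered ring and carries three carbons: two ring carbons and a methylene arm that ends in an aldehyde group. C7 is a secondary carbon bearing two methyl groups and Br9. The reaction: `O=CC[N:3]1CCCC1.C[CH:7](C)[Br:9]>>C[CH:7](C)[N+:3]1(CC=O)CCCC1.[Br-:9]`. The step drawn here, read from left to right, is a Menshutkin reaction (an amine with an alkyl halide). The N3-C7 bond forms and the C7-Br9 bond breaks, which leaves a cation with a quaternary nitrogen and a bromide ion.

Start with what the structures alone suggested. The forecaster reasoned that a tertiary ring amine should be a reasonably good nucleophile. It thought the carbonyl on the arm would blunt the nitrogen somewhat. The two methyl groups on C7 should make the backside approach harder. Bromide should help as a good leaving group. The forecaster expected the polar medium to help the charge-separated transition state. It guessed a barrier typical of amine alkylation by a secondary bromide. For the end of the step, the forecaster reasoned that making two separate ions from neutral molecules should cost electronic energy. It mistakenly thought the new carbon-nitrogen bond would fall short of the carbon-bromine bond by too much to pay for the ions, whereas a carbon-nitrogen bond is normally the stronger of the two. It expected the step to be uphill.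

So how high is the climb? Energies are given in electronic energy at ωB97M-V/def2-TZVP//B3LYP-D3(BJ)/ma-def2-SVP (with p functions on hydrogen) in a conductor-like polarizable continuum model of acetonitrile and a barrier is counted from the separated molecules, unless something else is named; the geometries were optimised in that medium too. For this step the calculation finds a barrier of 14.4 kcal/mol at ωB97M-V/def2-TZVP//B3LYP-D3(BJ)/ma-def2-SVP (with p functions on hydrogen) in a conductor-like polarizable continuum model of acetonitrile, in electronic energy, above the separated molecules. The blind forecast of 24.0 kcal/mol for the barrier in electronic energy above the separated molecules at ωB97M-V/def2-TZVP//B3LYP-D3(BJ)/ma-def2-SVP (with p functions on hydrogen) in a conductor-like polarizable continuum model of acetonitrile turned out 9.6 kcal/mol too high.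

Now the same saddle point in other kinds of energy. With zero-point energy included, the step has a barrier of 15.2 kcal/mol at ωB97M-V/def2-TZVP//B3LYP-D3(BJ)/ma-def2-SVP (with p functions on hydrogen) in a conductor-like polarizable continuum model of acetonitrile, in electronic energy with zero-point energy, above the separated molecules. Enthalpy gives a barrier of 15.2 kcal/mol at ωB97M-V/def2-TZVP//B3LYP-D3(BJ)/ma-def2-SVP (with p functions on hydrogen) in a conductor-like polarizable continuum model of acetonitrile, in enthalpy, above the separated molecules. Next comes harmonic free energy, with a barrier of 27.8 kcal/mol at ωB97M-V/def2-TZVP//B3LYP-D3(BJ)/ma-def2-SVP (with p functions on hydrogen) in a conductor-like polarizable continuum model of acetonitrile, in free energy (harmonic, 1 atm), above the separated molecules. Grimme's treatment of the low modes gives a barrier of 28.4 kcal/mol at ωB97M-V/def2-TZVP//B3LYP-D3(BJ)/ma-def2-SVP (with p functions on hydrogen) in a conductor-like polarizable continuum model of acetonitrile, in free energy (low modes after Grimme, 1 atm), above the separated molecules. The standard state of a dissolved species is the concentration or pressure to which its free energy is referred. On the molar state, the harmonic treatment comes to a barrier of 25.9 kcal/mol at ωB97M-V/def2-TZVP//B3LYP-D3(BJ)/ma-def2-SVP (with p functions on hydrogen) in a conductor-like polarizable continuum model of acetonitrile, in free energy (harmonic, 1 M), above the separated molecules. Grimme's low modes on that same state give a barrier of 26.5 kcal/mol at ωB97M-V/def2-TZVP//B3LYP-D3(BJ)/ma-def2-SVP (with p functions on hydrogen) in a conductor-like polarizable continuum model of acetonitrile, in free energy (low modes after Grimme, 1 M), above the separated molecules.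

Next, the functionals, with the geometries kept. One set of structures, the saddle point and the minima on both sides as optimised at B3LYP-D3(BJ)/ma-def2-SVP (with p functions on hydrogen), gives a barrier in electronic energy above the separated molecules in a conductor-like polarizable continuum model of acetonitrile of 7.7 kcal/mol at B3LYP-D3(BJ)/ma-def2-SVP (with p functions on hydrogen), 13.8 kcal/mol at PBE0-D3(BJ)/def2-TZVP, 13.8 kcal/mol at ωB97X-D/def2-TZVP and 14.4 kcal/mol at ωB97M-V/def2-TZVP.

Then the medium. Going from the gas phase to a conductor-like polarizable continuum model of acetonitrile at B3LYP-D3(BJ)/ma-def2-SVP (with p functions on hydrogen), both on the geometries optimised in a conductor-like polarizable continuum model of acetonitrile, in electronic energy, lowers the barrier, counted from the separated molecules, by 9.4 kcal/mol. Two other continua go on the same list. Going from the gas phase to a conductor-like polarizable continuum model of dichloromethane at B3LYP-D3(BJ)/ma-def2-SVP (with p functions on hydrogen), both on the geometries optimised in a conductor-like polarizable continuum model of acetonitrile, in electronic energy, lowers the barrier, counted from the separated molecules, by 8.2 kcal/mol. Going from the gas phase to a conductor-like polarizable continuum model of water at B3LYP-D3(BJ)/ma-def2-SVP (with p functions on hydrogen), both on the geometries optimised in a conductor-like polarizable continuum model of acetonitrile, in electronic energy, lowers the barrier, counted from the separated molecules, by 9.6 kcal/mol.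

Where does the step lead? The path ends with a reaction energy of -20.5 kcal/mol at ωB97M-V/def2-TZVP//B3LYP-D3(BJ)/ma-def2-SVP (with p functions on hydrogen) in a conductor-like polarizable continuum model of acetonitrile, in electronic energy, between the minima at the two ends of the path. The geometry's own functional gives a reaction energy of -20.7 kcal/mol at B3LYP-D3(BJ)/ma-def2-SVP (with p functions on hydrogen) in a conductor-like polarizable continuum model of acetonitrile, in electronic energy, between the minima at the two ends of the path. The separate molecules give a reaction energy of -18.1 kcal/mol at ωB97M-V/def2-TZVP//B3LYP-D3(BJ)/ma-def2-SVP (with p functions on hydrogen) in a conductor-like polarizable continuum model of acetonitrile, in electronic energy, between the separate, relaxed molecules of the two sides. The blind forecast of 5.0 kcal/mol for the reaction energy in electronic energy between the separate, relaxed molecules of the two sides at ωB97M-V/def2-TZVP//B3LYP-D3(BJ)/ma-def2-SVP (with p functions on hydrogen) in a conductor-like polarizable continuum model of acetonitrile turned out 23.1 kcal/mol too high.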